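A: The opening thought on seeing `C[C:5]1=[C:9](c2ccoc2)[C@H:8]2CC[C@@H:4]1[C:6]2=[O:2]>>C[C:5]1=[CH:4]CC[CH:8]=[C:9]1c1ccoc1.[C-:6]#[O+:2]` went to C6, the carbonyl carbon that bridges C4 and C8.

B: What else stands in the drawing?

A: C4 and C8 are also linked through the double bond between C5 and C9. C5 bears a methyl group and C9 a furan ring. As drawn, from left to right, this step is a cheletropic loss of carbon monoxide from a cyclic ketone to a diene.

B: What did the forecaster make of that, working from the structures alone?

A: The forecaster reasoned that C8-C6 and C4-C6 would both stretch as C6 and O2 left as carbon monoxide. It reasoned that C4, C5, C9 and C8 would relax into a conjugated diene.

B: Would the two bonds stretch alike?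

A: The forecaster expected some asymmetry. It reasoned that the furyl group on C9 could spread out density developing at C8 (a mistake, as C9 is the middle carbon of an allyl unit, so such density spreads to C5 and not into the furan ring) and that the methyl group on C5 could do less for C4. The forecaster expected C8-C6 to be the longer of the two at the transition state.

B: And the position of the transition state along the path?

A: The forecaster judged that it would be central, with both bonds stretched and neither yet severed.

B: What about the height of the barrier?

A: The forecaster thought that the methyl and furyl groups would stabilize the developing diene and lower the barrier.

B: Now the calculation. How high is the climb?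

A: A word on terms: unless something else is named, an energy here is an enthalpy at ωB97M-V/def2-TZVP on geometries from B3LYP-D3(BJ)/def2-SVP in the gas phase, and a barrier is counted from the minimum at the reactant end of the path. The calculation gives a barrier of 38.0 kcal/mol in enthalpy above the minimum at the reactant end of the path at ωB97M-V/def2-TZVP//B3LYP-D3(BJ)/def2-SVP in the gas phase. The blind forecast of 30.0 kcal/mol for the barrier in enthalpy above the minimum at the reactant end of the path at ωB97M-V/def2-TZVP//B3LYP-D3(BJ)/def2-SVP in the gas phase lies 8.0 kcal/mol under the calculated value.

B: And the energy of the whole step?

A: Next comes a reaction energy of 6.5 kcal/mol in enthalpy between the minima at the two ends of the path at ωB97M-V/def2-TZVP//B3LYP-D3(BJ)/def2-SVP in the gas phase.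

B: What is the shape of the path?

A: The path has a single stage.

B: On to the geometry. Take C8-C6.

A: The optimised structures have C8-C6 measuring 1.54 Å at the reactant end of the path and C8-C6 measuring 2.06 Å at the transition state. The forecast of 2.25 Å for C8-C6 is 0.19 Å longer than the calculated value.

B: And the other bond to the bridge?

A: Here the path has C4-C6 measuring 1.54 Å at the reactant end of the path and C4-C6 measuring 2.16 Å at the transition state. The forecast of 2.10 Å for C4-C6 is 0.06 Å shorter than the calculated value and counts as a hit. The forecast that C8-C6 would be the longer of the two at the transition state does not hold: C4-C6 is the longer.

B: Lengths are one measure. What do the bond orders say?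

A: First the terms: the charges are IAO charges and the bond orders are of Wiberg's kind, in the IAO basis, at B3LYP-D3(BJ)/def2-SVP. The saddle point carries C8-C6 with a bond order of 0.42 at the transition state and C4-C6 with a bond order of 0.36.

B: And the bonds within the four-carbon unit?

A: The calculation has C8-C9 with a bond order of 1.33, C5-C4 with a bond order of 1.40 and C9-C5 with a bond order of 1.31.

B: What about the departing fragment?

A: Its bond appears as C6-O2 with a bond order of 2.22.

B: How does the carbon of that fragment look in charge?

A: The calculation pairs C6 with a charge of 0.40 e at the reactant end of the path with C6 with a charge of 0.18 e at the transition state.

B: How far have the two breaking bonds come?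

A: C8-C6 has made 55% of its change in bond order, and C4-C6 has made 61% of its change in bond order. On average the two breaking bonds stand at 58% of their change in bond order, with a synchronicity of 0.94 at the transition state. The blind forecast that the transition state would be central holds: this is a central transition state.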